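`CC(C)(C)O[C@H:5]1[CH:2]=[CH:7][CH2:6]1>>CC(C)(C)O/[CH:5]=[CH:2]/[CH:7]=[CH2:6]`

`c1cc([C@H:5]2[CH:2]=[CH:7][CH2:6]2)ccn1>>c1cc(/[CH:5]=[CH:2]/[CH:7]=[CH2:6])ccn1`

One class holds both reactions shown: taken from left to right as drawn, either one is an electrocyclic ring opening of a cyclobutene.

A single group separates the two drawings: the tert-butoxy member carries a tert-butoxy group, joined through its oxygen, where the 4-pyridyl member carries a 4-pyridyl ring, joined through a ring carbon. On the left-hand side of each reaction stands a cyclobutene, a four-membered carbon ring that runs C5, C2, C7, C6 and back to C5, with its double bond between C2 and C7 and a methylene at C6. On the right-hand side stands an open chain of those same four carbons, a diene with a methylene end at C6. In both reactions the C5-C6 bond breaks, and that opens the ring. C5-C2 rises to a double bond and C7-C6 rises to a double bond, while C2-C7 drops to a single bond. The changed group sits directly on C5 on each side, an atom whose bonds change. On the left, C5 is one end of the bond that breaks. On the right, C5 is the chain end that carries the new C5-C2 double bond.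

A difference of 1.0 kcal/mol or less is too close to call; above that, the lower reaction energy is the more negative or less positive one; right-hand side less left-hand side, taken between the reactant and the product, each at its lowest located minimum: that is either member's reaction energy; the reaction energies compared come from the single level B3LYP-D3(BJ)/def2-SVP, for the gas phase; reactants and products keep the structures optimised at B3LYP-D3(BJ)/def2-SVP, where their harmonic frequencies are computed as well; free energy is meant at 298.15 K, with each molecule as an ideal gas at 1 atm.

The reaction energies in electronic energy are -17.0 kcal/mol (the tert-butoxy member) and -16.6 kcal/mol (the 4-pyridyl member); the two differ by 0.4 kcal/mol: too close to call.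

The tert-butoxy member has a reaction energy of -19.1 kcal/mol in free energy, the 4-pyridyl member one of -17.7 kcal/mol; the tert-butoxy member's reaction energy is the lower of the two, by 1.4 kcal/mol.

The difference, the 4-pyridyl member's reaction energy less the tert-butoxy member's, is itself a reaction energy: that of a formal exchange, the 4-pyridyl member's reaction run forwards and the tert-butoxy member's run backwards.

Between electronic energy and free energy the shifts in reaction energy are -2.1 kcal/mol for the tert-butoxy member, -1.1 kcal/mol for the 4-pyridyl member: the difference goes from +0.4 kcal/mol to +1.4 kcal/mol, a change of 1.0 kcal/mol.

In this class, where 177 pairs of 120 reactions are counted, signs aside, the median is 1.2 kcal/mol for a reaction energy's shift and 0.4 kcal/mol for a difference's change, and 0.7 kcal/mol bounds the change in eight pairs out of ten; of 114 pairs with a lower member in electronic energy, that member is still the lower in free energy in 108, the other one in none, and the call is too close in 6; this pair was itself counted.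

If a further pair from the class is to be judged, the difference in electronic energy is kept as the estimate in free energy, with 0.7 kcal/mol either way covering eight cases out of ten; in 108 of the 114 ranked pairs the lower member stays the same; for a single reaction energy the median shift is 1.2 kcal/mol, two times the difference's 0.4 kcal/mol or more; the counts compare one setting with the other and give no verdict on the harmonic treatment.

For this pair the rule is off by 1.0 kcal/mol, a miss outside the 0.7 kcal/mol that covers eight pairs in ten; no ranking can be given in electronic energy; in free energy the tert-butoxy member is the lower.

How often such an estimate holds was counted on some computed cases of the class; for further cases it may hold less often.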